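Question: for the step `C/N=C1/[C@@H]2[CH2:1][C@@H:8]2[O:7]1>>C/N=C1/[C@H]([CH3:1])[C-:8]=[O+:7]1`, what did a forecast made from the structures alone commit to, what does the calculation give, and what became of each guess?

The forecaster could see the two drawn structures, the list of bonds that change, and the level and medium that were asked for. No energy, no distance and no bond order of the calculation was available to it. The reactant `C/N=C1\[O:7][C@H:8]2[CH2:1][C@@H]12` is a three-membered carbon ring fused to a four-membered ring that holds the oxygen O7 and the carbon bearing the methylimino group. C8 belongs to both rings and carries H8 and O7. C1 is the methylene corner of the three-membered ring. In the product `C/N=C1\[O+:7]=[C-:8][C@H]1[CH3:1]` the small ring is gone. C8-C1 breaks, C8-H8 breaks and C1-H8 forms, so C1 ends as a methyl group. C8 is drawn with a negative formal charge beside a positively charged O7. The three reacting atoms C1, H8 and C8 make a ring of three atoms at the saddle point.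

The forecaster reasoned that the step is the reverse of a carbene inserting into a carbon-hydrogen bond. It reasoned that two bonds are given up while only one is made, so that the product should lie high above the reactant. The forecaster held that the opening of the small ring would give back part of that cost, and it thought that the product ring with its charged atoms would remain a costly species. The forecaster inferred that the transition state should therefore look like the product. It pictured H8 already near C1 and the bond between C8 and C1 mostly gone. The forecaster expected H8 to bridge the two carbons, with the distance to C1 expected to be the shorter of the two. The forecaster assumed that the return from the product would cost little, so the forward barrier should sit only somewhat above the reaction energy.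

Now the geometry of the saddle point. The calculation gives C1-H8 at 1.34 Å and C8-H8 at 1.31 Å and C8-C1 at 1.91 Å at the transition state. For reference, the reactant starts from a C8-H8 distance of 1.09 Å at the reactant end of the path and a C8-C1 distance of 1.48 Å, and the new methyl group ends with a C1-H8 distance of 1.10 Å at the product end of the path. For the two contacts of the bridging hydrogen, the calculation finds that C1-H8 at the transition state, 1.34 Å, and C8-H8, 1.31 Å, are about the same. The saddle point has a single imaginary frequency of 1087i cm-1. In that mode C1-H8 makes up 57% of the stretching of the three forming and breaking bonds in the imaginary mode, while C8-H8 makes up 41% of the stretching of the three forming and breaking bonds in the imaginary mode.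

How far have the bonds changed there? A convention is needed for this question: the bond orders are of Wiberg's kind, in the IAO basis and the charges are IAO charges, at B3LYP-D3(BJ)/def2-SVP. By that count the calculation finds that C1-H8 has made 43% of its change in bond order at the transition state, and that C8-H8 has made 46% of its change in bond order. For the ring bond, C8-C1 has made 48% of its change in bond order. Over all of them, the three forming and breaking bonds have made 45% of their change in bond order on average. As for the course of the path, along the path the bonds change in one stage. At C8, the atom that is left with the formal negative charge, the calculation gives a charge of 0.09 e on C8 at the reactant end of the path and then a charge of -0.05 e on C8 at the transition state.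

How high is the saddle point? The convention for the energies comes in here: the level is ωB97M-V/def2-TZVP//B3LYP-D3(BJ)/def2-SVP in the gas phase and the energies are given in electronic energy, unless something else is named; a barrier is counted from the minimum at the reactant end of the path. The calculation gives a barrier of 56.2 kcal/mol in electronic energy above the minimum at the reactant end of the path at ωB97M-V/def2-TZVP//B3LYP-D3(BJ)/def2-SVP in the gas phase. The product end is reached with a reaction energy of 29.6 kcal/mol in electronic energy between the minima at the two ends of the path at ωB97M-V/def2-TZVP//B3LYP-D3(BJ)/def2-SVP in the gas phase. At this level the barrier sits further above the reaction energy than forecast, so the return from the product costs more than the forecaster assumed. With the other functionals included, the same saddle point gives a barrier in electronic energy above the minimum at the reactant end of the path in the gas phase of 57.6 kcal/mol at B3LYP-D3(BJ)/def2-SVP, 58.4 kcal/mol at M06-2X/def2-TZVP and 56.2 kcal/mol at ωB97M-V/def2-TZVP.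

The verdicts follow, guess by guess. On the height of the saddle point: the blind forecast of 52.0 kcal/mol for the barrier in electronic energy above the minimum at the reactant end of the path at ωB97M-V/def2-TZVP//B3LYP-D3(BJ)/def2-SVP in the gas phase came out 4.2 kcal/mol too low. On its place along the path: the blind forecast that the transition state would be late does not hold: this is a central transition state. On the forming contact of the hydrogen: the blind forecast of 1.28 Å for C1-H8 at the transition state came out 0.06 Å too short, which counts as a hit. On the breaking contact: the forecast of 1.42 Å for C8-H8 came out 0.11 Å too long, which counts as a hit.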